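Student: Which bonds have to be made and which given up in this step, and what stands at the reacting atoms: `[CH:2]#[N+:9][NH-:5].COC(OC)[CH:3]=[CH2:7]>>COC(OC)[C@H:3]1[CH:2]=[N:9][NH:5][CH2:7]1`?

Tutor: C2-C3 and N5-C7 are the two bonds that have to be made. As drawn, from left to right, this step is a 1,3-dipolar cycloaddition of a nitrile imine to an alkene.

Let us read the left side one molecule at a time. The nitrile imine is `[CH:2]#[N+:9][NH-:5]`, a chain of three non-hydrogen atoms. C2 carries one hydrogen and a triple bond to N9. N9 stands in the middle of the chain with a formal plus charge, and N5 at its far end carries one hydrogen and a formal minus charge. The alkene is `COC(OC)[CH:3]=[CH2:7]`, with a double bond between C3 and C7. C7 is a methylene end, and C3 bears one hydrogen and a carbon that holds two methoxy groups.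

The right side is one molecule, `COC(OC)[C@H:3]1[CH:2]=[N:9][NH:5][CH2:7]1`, with a five-membered ring and with formal charges nowhere in it. The new bond C2-C3 joins the carbon end of the nitrile imine to the substituted alkene carbon, and the new bond N5-C7 joins its nitrogen end to the methylene end. Among the bonds of the left side, none is lost outright. C3-C7 drops to a single bond, and C2-N9 is drawn as a double bond on the right. C3 is a stereocentre in the product as drawn, with one configuration written.

Both reaction energies are taken between the separate, relaxed molecules of the two sides, the reactant side's energy being taken off the product side's; the level is B3LYP-D3(BJ)/def2-SVP in the gas phase, for geometries and harmonic frequencies too; in this class two molecules become one. For this step the calculation gives a reaction energy of -62.9 kcal/mol in electronic energy and of -56.7 kcal/mol with zero-point energy: its correction is +6.2 kcal/mol. The correction is a change in zero-point energy, the energy that every vibration keeps even at absolute zero: two molecules end as one, so free motion has turned into further vibrations, and the product side holds more zero-point energy. Leaving the class aside and counting all 22,029 computed steps in which two molecules become one, none larger than 28 non-hydrogen atoms, the corrections centre on a median of +4.5 kcal/mol, with four in five between +3.4 kcal/mol and +5.6 kcal/mol; a step of an unknown class can go by this: add 4.5 kcal/mol to its electronic reaction energy, give or take 1.1 kcal/mol. That count is mostly of cycloadditions, though, and a whole class of any kind can lie outside its margin. In this one class 324 steps are counted: median correction +5.7 kcal/mol, four fifths of them between +4.5 kcal/mol and +6.3 kcal/mol; this step's own correction lies inside that range. For a further step of the class: add 5.7 kcal/mol to its electronic reaction energy to obtain the one with zero-point energy; margin 1.2 kcal/mol, that range's farthest reach from its median; both margins are on the correction between the two kinds of energy, neither on the level's own error. On this step, by the count of molecules alone, -62.9 kcal/mol plus 4.5 kcal/mol gives -58.4 kcal/mol, 1.7 kcal/mol from the computed -56.7 kcal/mol: outside the count's margin of 1.1 kcal/mol. By the class's rule the estimate is -62.9 kcal/mol plus 5.7 kcal/mol, or -57.2 kcal/mol: a gap of 0.5 kcal/mol to the computed -56.7 kcal/mol, inside that rule's margin of 1.2 kcal/mol; of the two the class's rule lands nearer.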